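What could the forecaster see? Only what any of us could chalk up here: the structures, the bonds that change, the level, the medium and the question asked. It saw no number of the calculation, no energy, no length and no charge. So let us begin where it began, with the drawing on the board: `C[C:4]1=[N+:3]([O-:1])CCC1.c1cc(C[C:2]#[CH:6])co1>>C[C@@:4]12CCC[N:3]1[O:1][CH:6]=[C:2]2Cc1ccoc1`. As drawn, from left to right, this step is a 1,3-dipolar cycloaddition of a nitrone to an alkyne. Partner A is `C[C:4]1=[N+:3]([O-:1])CCC1`, which bears O1, N3 and C4, and partner B is `[CH:6]#[C:2]Cc1ccoc1`, which bears C2 and C6.

Let us walk around the drawing slowly. In partner A, N3 carries the positive charge and O1 the negative one, and N3 is double-bonded to C4. C4 carries a methyl group, and N3 and C4 belong to a five-membered ring. In partner B, C6 is the terminal alkyne carbon with its hydrogen. C2 carries a methylene group, and that group leads on to a furan ring. Two bonds form, C4-C2 and O1-C6, C2-C6 goes from a triple to a double bond, and C4-N3 drops to a single bond. A new five-membered ring closes through O1, N3, C4, C2 and C6, and C4 ends up as a ring-fusion carbon that still has its methyl group.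

Now the forecaster's reasoning, told briefly. The forecaster reasoned that an unactivated alkyne should react slower than an electron-poor one. It judged that a quaternary centre forming at C4 would add to the cost. It expected the alkyne to pay in distortion energy on losing its linearity. From these costs the forecaster inferred a height for the barrier above the complex of the two partners.

For the shape of the transition state there was a second line of thought. The forecaster reasoned that forming two new bonds at the expense of pi bonds should make the step strongly exothermic. It concluded that the transition state should be early, with both forming bonds long. The forecaster argued that the unsubstituted end of the alkyne should be the easier one to reach. It expected the oxygen-carbon bond to C6 to be the shorter of the two forming bonds.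

We leave the forecast there and turn to the calculation. It locates a saddle point with a single imaginary frequency of 436i cm-1, and there the reacting atoms form a ring of five atoms. Let us take the new carbon-carbon bond, for which the optimised structure has C4-C2 measuring 2.24 Å at the transition state. The forecast of 2.25 Å for C4-C2 is 0.01 Å longer than the calculated value and counts as a hit. The oxygen end comes next, with O1-C6 measuring 2.02 Å, and the forecast of 2.10 Å for O1-C6 is 0.08 Å longer than the calculated value and counts as a hit. For scale, we write beside them what the closed ring has: C4-C2 measuring 1.52 Å at the product end of the path and O1-C6 measuring 1.36 Å.

Next we want energies, and we need to fix our convention before we write any down: here the level is ωB97M-V/def2-TZVP//B3LYP-D3(BJ)/def2-SVP in the gas phase, energies are told in electronic energy and a barrier is measured from the complex of the two partners, save where something else is named. The first question is what it costs to bend each molecule into its final shape at the saddle point. For the nitrone side the calculation asks 16.5 kcal/mol of electronic energy to distort partner A into its transition-state shape at B3LYP-D3(BJ)/def2-SVP in the gas phase. For the alkyne side it asks 12.9 kcal/mol of electronic energy to distort partner B into its transition-state shape at B3LYP-D3(BJ)/def2-SVP in the gas phase. Against those two costs we write an electronic interaction energy of -20.5 kcal/mol between the two distorted partners at the transition state at B3LYP-D3(BJ)/def2-SVP in the gas phase. The 16.5 kcal/mol of electronic energy to distort partner A, the 12.9 kcal/mol of electronic energy to distort partner B and the electronic interaction energy of -20.5 kcal/mol between them add up to the barrier of 8.9 kcal/mol in electronic energy above the separated molecules at B3LYP-D3(BJ)/def2-SVP in the gas phase. Now to the climb itself: the calculation arrives at a barrier that comes to 22.0 kcal/mol in electronic energy above the complex of the two partners at ωB97M-V/def2-TZVP//B3LYP-D3(BJ)/def2-SVP in the gas phase, and the blind forecast of 18.0 kcal/mol for the barrier in electronic energy above the complex of the two partners at ωB97M-V/def2-TZVP//B3LYP-D3(BJ)/def2-SVP in the gas phase lies 4.0 kcal/mol under the calculated value. For the step as a whole we note a reaction energy of -37.5 kcal/mol in electronic energy between the minima at the two ends of the path at ωB97M-V/def2-TZVP//B3LYP-D3(BJ)/def2-SVP in the gas phase.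

That leaves the electrons, and one more convention: bond orders are Wiberg bond orders in the IAO basis and charges are IAO charges, at B3LYP-D3(BJ)/def2-SVP. Across the frontier orbitals of the two molecules, the gap from the HOMO of partner A to the LUMO of partner B at B3LYP-D3(BJ)/def2-SVP, 5.7 eV, is smaller than the gap from the HOMO of partner B to the LUMO of partner A at B3LYP-D3(BJ)/def2-SVP, 6.1 eV. Charge moves between them as well: partner A has given up 0.07 e of charge at the transition state, and partner B has taken up 0.07 e of charge at the transition state.

Let us finish with the bonds themselves. The two new ones show a bond order of 0.32 for C4-C2 at the transition state and a bond order of 0.37 for O1-C6. The three bonds already present show a bond order of 1.33 for C4-N3, a bond order of 2.46 for C2-C6 and a bond order of 1.21 for N3-O1. The path runs in one stage, and along the path C4-C2 and O1-C6 change together. Bond by bond, C4-C2 has made 33% of its change in bond order at the transition state, and O1-C6 has made 34% of its change in bond order. The two forming bonds have made 33% of their change in bond order on average. The blind forecast that the transition state would be early holds: the transition state is early.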